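In `O=[C:3]=[CH2:8].CCO[CH:7]=[CH2:4]>>CCO[C@@H:7]1[CH2:8][C:3](=O)[CH2:4]1`, the new bonds to be made are C8-C7 and C3-C4, while C8-C3 and C4-C7 each drops to a single bond. As drawn, from left to right, this step is a [2+2] cycloaddition of a ketene with an alkene to a cyclobutanone. The ketene `[CH2:8]=[C:3]=O` has three heavy atoms in a row: oxygen, C3 and C8. C3 is the central carbon, with a double bond to oxygen and a double bond to C8, and it bears no hydrogen. C8 is a methylene end with two hydrogens. The alkene `[CH2:4]=[CH:7]OCC` has four carbons and one oxygen, and its double bond joins C7 to C4. C7 bears one hydrogen and the ethoxy group, attached through the ether oxygen. C4 is a methylene end with two hydrogens and no other substituent. Each new bond joins one carbon of the ketene to one carbon of the alkene: C8 pairs with C7, the carbon with the ethoxy group, and C3 pairs with C4, the unsubstituted end. The carbon-oxygen double bond at C3 and the ethoxy group stand on both sides of the arrow as drawn, and all the atoms of the two reactants reappear in one product. In `CCO[CH:7]1[CH2:8][C:3](=O)[CH2:4]1`, the new bonds close a ring of four carbons. C3 is now a ring carbonyl carbon between the methylene groups C8 and C4, and C7, bonded to both of these methylene carbons, stands across the ring from C3 and keeps its ethoxy group and its hydrogen. Electronic energies in the gas phase, barriers from the separated molecules; both levels on geometries from B3LYP-D3(BJ)/def2-SVP. 21.7 kcal/mol at B3LYP/def2-SVP, 16.9 kcal/mol at B3LYP-D3(BJ)/def2-SVP: this step's barrier moves by -4.8 kcal/mol between the two. Its class, 87 steps computed alike, has a median of -6.1 kcal/mol for that change, with eight of ten from -7.0 kcal/mol to -5.3 kcal/mol: this step lies over the upper end of that span. A next step of this class computed alike: its barrier at B3LYP/def2-SVP plus the class's median, give or take 0.9 kcal/mol, is what to expect at B3LYP-D3(BJ)/def2-SVP: it held in eight of ten or more of these steps. On this step itself 21.7 kcal/mol with the median added gives 15.6 kcal/mol, 1.3 kcal/mol from the 16.9 kcal/mol at B3LYP-D3(BJ)/def2-SVP: outside that allowance; with nothing added the two barriers lie 4.8 kcal/mol apart; this step is one of the 87 steps counted.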